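Ethene and a cyano-substituted urea combine to one open-chain product: `[CH2:9]=[CH2:3].N#[C:4][NH:6][C:8](N)=[O:2]>>[H]/[N:6]=[C:8](/N)[O:2][CH2:3][CH2:9][C:4]#N`. How high is the barrier, and where does the saddle point lie between the two sides? The answer is wanted in the following convention. The RGD1 data set gives the saddle point and the energies: electronic energies at B3LYP-D3/TZVP in the gas phase, each side as the set optimised it, each molecule on its own. Ours, on the set's geometries, are the bond orders (Wiberg, IAO basis) and the IAO charges, at B3LYP-D3(BJ)/def2-SVP. The set assigned the saddle point to this reaction with a trained classifier, and it reports no path followed from it at a DFT level.

Which bonds change? In the reactant the cyano carbon C4 is bonded to N6, and O2 is the carbonyl oxygen on C8. In the product C4 is bonded to C9 and O2 to C3. So C9-C4 forms, C3-O2 forms and N6-C4 breaks. C8-O2 drops to a single bond, C8-N6 rises to a double bond and C3-C9 drops to a single bond.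

What kind of transition state is this? The six reacting atoms O2, C8, N6, C4, C9 and C3 form a ring of six atoms there.

How high should the barrier be? The forecaster reasoned that an alkene without any helping group would be a poor partner. It reasoned that the linear cyano carbon would have to bend strongly to keep partial bonds to both N6 and C9. The amino group on C8 was expected to help somewhat by making O2 a better nucleophile.

How long should the partial bonds be? The forecaster pictured the alkene attacking C4 as the core of the transition state, so that C3-O2 would still be long. It expected N6-C4 to need much stretching for the cyano transfer.

For the climb the calculation finds a barrier of 59.4 kcal/mol above the separate reactants. On that height: the blind forecast of 57.0 kcal/mol for the barrier came out 2.4 kcal/mol too low.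

The step as a whole has a reaction energy of -13.1 kcal/mol. The way back meets a 72.5 kcal/mol reverse barrier above the product.

The optimised saddle point shows 1.71 Å for C9-C4 and 1.91 Å for C3-O2 and 1.57 Å for N6-C4 at the transition state. The forecast of 2.10 Å for C3-O2 came out 0.19 Å too long. For the breaking bond, the forecast of 1.75 Å for N6-C4 came out 0.18 Å too long.

How far have the bonds changed? On average the three forming and breaking bonds stand at 50% of their change in bond order, and the saddle point is central.

Answer: a barrier of 59.4 kcal/mol above the separate reactants at B3LYP-D3/TZVP; a central transition state.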